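At the reactant end of the path lies an open-chain molecule, and the whole step can be written in one line: `CCC(=O)[C:7](=[CH2:8])[C:1](C(=O)OC)=[N+:4]=[N-:5]>>CCC(=O)[C:7]1=[C:1](C(=O)OC)[N:4]=[N:5][CH2:8]1`. As drawn, from left to right, this step is a 1,5-electrocyclisation of a vinyldiazo compound to a 3H-pyrazole.

The structure on the left shows what is available to change. C1 carries the ester group and the diazo unit, whose nitrogen atoms are N4 and N5, with N5 at the terminus. As drawn, N4 bears a formal positive charge and N5 a formal negative charge. C1 is also singly bonded to C7. C7 holds the ketone group with its ethyl chain and is doubly bonded to the methylene carbon C8. The atoms C8, C7, C1, N4 and N5 thus form an unbranched chain with C8 and N5 as its two ends.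

The structure on the right holds a five-membered ring. Around that ring run C7, C1, N4, N5 and C8. In the drawing one bond forms, C8-N5, and no bond breaks. Read from the same drawing, C7-C1 rises to a double bond, and C8-C7 and C1-N4 each drop to a single bond. N4-N5 is drawn as a double bond on both sides of the arrow, and the formal charges on N4 and N5 are gone on the right. The ester group stays on C1 and the ketone group stays on C7. The drawing gives only the two ends; heights and positions along the path come from the calculation.

What follows is electronic energy at B3LYP-D3(BJ)/def2-SVP in the gas phase wherever nothing else is named, with each barrier counted from the minimum at the reactant end of the path. Charges are IAO charges and bond orders are Wiberg bond orders in the IAO basis.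

The distance to watch along the path is C8-N5, between the two ends of the chain. 2% into the stretch of the path in which the bonds change, the electronic energy at B3LYP-D3(BJ)/def2-SVP in the gas phase stands at 14.1 kcal/mol above the minimum at the reactant end of the path; C8-N5 is 2.64 Å long (bond order 0.10).

How many stages does the path have? The path has a single stage.

Where does the transition state lie? The transition state comes at 47% of the stretch of the path in which the bonds change, and judged by how far the bond changes have come, the transition state is central.

What does C8-N5 look like at that saddle point? 47% into the stretch of the path in which the bonds change, the electronic energy at B3LYP-D3(BJ)/def2-SVP in the gas phase stands at 28.3 kcal/mol above the minimum at the reactant end of the path; C8-N5 is 2.16 Å long (bond order 0.46).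

How high is the saddle point? The calculation gives a barrier in electronic energy above the minimum at the reactant end of the path at B3LYP-D3(BJ)/def2-SVP in the gas phase that comes to 28.3 kcal/mol. Beside it stands a barrier in electronic energy above the minimum at the reactant end of the path at ωB97M-V/def2-TZVP//B3LYP-D3(BJ)/def2-SVP in the gas phase that comes to 28.9 kcal/mol.

At which point of the stretch has C8-N5 come to the middle of its change? C8-N5 is half changed at 53% of the stretch of the path in which the bonds change.

The atoms to follow are again C8 and N5. 99% into the stretch of the path in which the bonds change, the electronic energy at B3LYP-D3(BJ)/def2-SVP in the gas phase stands at 3.0 kcal/mol above the minimum at the reactant end of the path; C8-N5 is 1.55 Å long (bond order 0.97). At 99% of that stretch the path is not yet at its end: the energy there lies 5.1 kcal/mol above the minimum at the product end of the path. The step comes out with a -2.1 kcal/mol reaction energy in electronic energy between the minima at the two ends of the path at B3LYP-D3(BJ)/def2-SVP in the gas phase.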